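The question is what number counts as the barrier of the step below, and what that number depends on. In the substrate `c12CC[N:1](Cc2cc(OC(N2CCOCC2)=O)cc1)CC1CC1`, N1 is a ring nitrogen with three carbon neighbours: two methylene carbons of the ring and the methylene carbon of a cyclopropylmethyl group. In the bromomethane `[CH3:9][Br:3]`, C9 carries three hydrogens and Br3. The products are `O=C(Oc1ccc2c(c1)C[N@@+:1](CC1CC1)([CH3:9])CC2)N1CCOCC1` and `[Br-:3]`: N1 now bears four carbon neighbours and a formal positive charge, and Br3 stands alone as an anion. Two bonds change: N1-C9 forms and C9-Br3 breaks. The change drawn is a substitution of halide by a tertiary amine.

How high is the saddle point between these two sides? Does its height depend on the kind of energy? And does it depend on where the count begins?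

Behind coordinates and energies stands a neural network potential named OrbMol v2. To put numbers to these questions, the scale is gas-phase electronic energy, from the separated molecules, except where stated. The calculation gives this step a barrier of 21.4 kcal/mol, in electronic energy, above the separate molecules. The path started from a single starting conformer.

Now the kind of energy. The treatment of low modes after Grimme gives each vibration an entropy between that of a harmonic oscillator and that of a free rotor, closer to the rotor the softer the vibration, while zero-point energy and enthalpy stay harmonic. In free energy (1 atm, 298 K, low modes treated after Grimme), the barrier from the separated molecules is 13.0 kcal/mol above its value in electronic energy. That gives the step a barrier of 34.4 kcal/mol, in free energy, above the isolated molecules.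

Now the zero of the count. With two partners, the count can begin at the separated molecules or at the pair they form. For the pair, this step has a barrier of 24.4 kcal/mol, in electronic energy, above the two partners' complex. From the two partners' complex the electronic barrier is 3.0 kcal/mol higher than from the isolated molecules. The free-energy counterpart is a barrier of 27.4 kcal/mol, in free energy, above the partners' complex. The potential stands in for ωB97M-V in def2-TZVPD.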